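`[H]/N=C(/C)N/[NH+:5]=[C-:8]/[H].C=[CH2:1]`

Three bonds carry this reaction. C8-H1 forms, C8-C1 forms, and C1-H1 breaks. The whole change is written as `[H]/N=C(/C)N/[NH+:5]=[C-:8]/[H].C=[CH2:1]>>[H]/N=C(/C)N[NH:5][CH2:8][CH:1]=C`.

What do the drawn structures say about the atoms involved? In `[H]/N=C(/C)N/[NH+:5]=[C-:8]/[H]` the carbon C8 bears a formal negative charge and a single hydrogen, and it is doubly bonded to N5, which bears the formal positive charge. In `C=[CH2:1]` the carbon C1 is one end of the double bond of ethene, and H1 is one of the hydrogens on it. In the product `[H]/N=C(/C)N[NH:5][CH2:8][CH:1]=C` C8 holds both the former H1 and C1, and the vinyl group is left intact, attached through C1. The carbon C8 thus places itself between C1 and H1. The three reacting atoms C8, C1 and H1 make up a ring of three atoms at the transition state.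

Several things are open. Where do the three atoms stand near the start of the stretch in which the bonds change, and what is the energy there? Does the path run through an intermediate? Where does the transition state lie on the path, and how high is it? How does the loss of the bond from C1 to H1 compare with the making of the bond from C8 to H1 at that point? And what is left to be done beyond the top?

Two conventions come before any number. For the energies, the level is B3LYP-D3(BJ)/def2-SVP in the gas phase and the energies are given in electronic energy, unless something else is named; a barrier is counted from the complex of the two partners. For the bonds, by bond order is meant the Wiberg bond order in the IAO basis.

The place to look near the reactant end is the hydrogen H1, still on its ethene carbon, and its distance to C8. The calculation gives a point there: 4% into the stretch of the path in which the bonds change, the electronic energy at B3LYP-D3(BJ)/def2-SVP in the gas phase stands at 6.3 kcal/mol above the complex of the two partners; C8-H1 is 1.93 Å long (bond order 0.07), C8-C1 is 2.64 Å long (0.07), C1-H1 is 1.10 Å long (0.88).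

Is there a resting place between this point and the product? According to the calculation, the path runs in one stage.

Where is the top? The calculation finds that the transition state lies at 59% of the stretch of the path in which the bonds change. As to its character, judged by how far the bond changes have come, the transition state is central.

The hydrogen H1 sits between two carbons at the top, and the question is how its two bonds compare. The calculation finds that at the transition state, C1-H1 and C8-H1 are about equally far along.

How high is the top? The climb along this path comes out as a barrier of 23.7 kcal/mol in electronic energy above the complex of the two partners at B3LYP-D3(BJ)/def2-SVP in the gas phase. A second treatment of the same geometries gives a barrier of 29.7 kcal/mol in electronic energy above the complex of the two partners at ωB97M-V/def2-TZVP//B3LYP-D3(BJ)/def2-SVP in the gas phase.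

What remains on the product side of the top? The thing to watch now is the distance between the two carbons C8 and C1, set beside the two distances of H1. The calculation gives a point on that side: 76% into the stretch of the path in which the bonds change, the electronic energy at B3LYP-D3(BJ)/def2-SVP in the gas phase stands at 11.0 kcal/mol above the complex of the two partners; C8-H1 is 1.10 Å long (bond order 0.88), C8-C1 is 2.13 Å long (0.73), C1-H1 is 1.81 Å long (0.06).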